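`CO/[C:1](=[N:2]\C)[N-:9][N+:6]#[C:5]c1cccc(F)c1`

Notes on which bonds have to change, C5-N2, C1-N2, N9-C1 and C5-N6, read off the labels here: `CO/[C:1](=[N:2]\C)[N-:9][N+:6]#[C:5]c1cccc(F)c1>>CO[c:1]1[n:2](C)[c:5](-c2cccc(F)c2)[n:6][n:9]1`. As drawn, from left to right, this step is a ring closure of an N-imidoyl nitrile imine to a 4H-1,2,4-triazole.

Reactant, an open chain. C1 is the imidoyl carbon: it carries the methoxy group, a double bond to N2 and a single bond to N9. N2 carries a methyl group. N9 has the formal negative charge and a single bond on to N6. N6 has the formal positive charge and a triple bond to C5. C5 is the nitrile imine carbon, and it carries the aryl ring, a phenyl with fluorine meta to the point where C5 is attached. Read along the backbone, the atoms run N2, C1, N9, N6, C5, so N2 and C5 are the two ends of the chain.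

To be made: C5-N2 is the new bond, joining those two ends, and it closes a five-membered ring. Nothing has to break outright; no atom leaves. The rest is a change of drawn bond orders. C1-N2 drops to a single bond. N9-C1 rises to a double bond. C5-N6 drops from a triple to a double bond.

The new ring of the product holds C1, N2, C5, N6 and N9, and the formal charges on N9 and N6 are gone. Ring nitrogen N2 now bears the methyl group, and ring carbons C1 and C5 bear the methoxy group and the aryl ring.

Both barriers start from the reactant at its lowest located minimum; B3LYP-D3(BJ)/def2-SVP is the level of geometries, harmonic frequencies and energies alike; the gas is ideal, 1 atm, 298.15 K; in this class one molecule passes through the saddle point. Three terms lead from the electronic barrier to the free energy of activation: zero-point energy, thermal enthalpy, and minus the temperature times the entropy, each as a change. For this step the calculation gives 5.5 kcal/mol in electronic energy and 4.8 kcal/mol in free energy: its correction is -0.7 kcal/mol. Among 65 steps of this class the correction runs from 0.0 kcal/mol to +1.2 kcal/mol in four cases of five, with +0.6 kcal/mol as its median; the step told here lies under that range. Add 0.6 kcal/mol to a further step's electronic barrier to estimate its barrier in free energy; of the class's counted steps at least four in five lay within the margin, 0.6 kcal/mol. Tried on this step: 5.5 kcal/mol and 0.6 kcal/mol add up to 6.1 kcal/mol; the calculation gives 4.8 kcal/mol: 1.3 kcal/mol off, outside the margin.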